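Notes to self on the migration step `[H]/N=[C:3](\C)[C:9](N)(C(N)=O)/[C-:7]=[O+:8]/[H]>>[H]/N=[C:3](C)/[C:7]([OH:8])=[C:9](/N)C(N)=O`.

On seeing the structures, the forecaster thought of a carbene-type carbon at C7, and it reasoned that the neighbouring oxygen O8 would feed electrons into the empty orbital there. What the drawing itself says is plain enough. C7 carries a formal negative charge, O8 a formal positive one. C9 next door has four substituents: the amino group, the primary amide, C7 and the imine carbon C3, which bears a methyl group. In the step, C9-C3 breaks and C7-C3 forms. In the drawn product `[H]/N=[C:3](C)/[C:7]([OH:8])=[C:9](/N)C(N)=O` O8 is a hydroxy group on C7, and C7 and C9 share a double bond. The three reacting carbons C3, C7 and C9 make a three-membered ring at the saddle point.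

For the barrier, the forecaster reasoned that an imine-type carbon should migrate readily, because its pi system could share the bridging electrons. It also thought that the amino group on C9 would push electrons into the new double bond, and that this would help C9-C3 to loosen. Against that, the forecaster argued that donation from the hydroxy group should tame the carbene carbon and should raise the barrier above what an untamed carbene would show. The forecaster assumed a very stable product as well. Weighing these, it expected a barrier of middling height.

For the geometry, the forecaster pictured C3 bridging C9 and C7, with its bonding pair expected to slide from the one carbon to the other. It expected the breaking bond to be stretched, and it expected the forming bond to be the longer of the two. The forecaster judged that a group bridging both carbons at unequal but like distances should mean a central transition state.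

Now the calculation, geometry to begin with. As a fact about the path, the path has a single stage. The starting minimum has a C9-C3 distance of 1.55 Å at the reactant end of the path. At the saddle point the calculation gives a C9-C3 distance of 1.84 Å at the transition state. On this bond: the forecast of 1.85 Å for C9-C3 came out 0.01 Å too long, which counts as a hit. For the other bond the calculation gives a C7-C3 distance of 2.00 Å, and the bond ends up with a C7-C3 distance of 1.48 Å at the product end of the path. On this bond: the blind forecast of 2.05 Å for C7-C3 at the transition state came out 0.05 Å too long, which counts as a hit.

Next question: how far has the bonding changed at the saddle point? A note on definitions: the charges are IAO charges and the bond orders are of Wiberg's kind, in the IAO basis, at B3LYP-D3(BJ)/def2-SVP. The calculation gives C9-C3 with a bond order of 0.52 at the transition state and C7-C3 with a bond order of 0.36. The two bonds that stay in place show up as C7-O8 with a bond order of 1.19 and C7-C9 with a bond order of 1.18. In terms of progress, C9-C3 has made 44% of its change in bond order, and C7-C3 has made 32% of its change in bond order. Averaged, the two forming and breaking bonds have made 38% of their change in bond order on average. On the position of the saddle point: the blind forecast that the transition state would be central does not hold: the transition state is early.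

Last, the energies. Convention for these notes: barriers are counted from the minimum at the reactant end of the path; unless something else is named they are given in electronic energy, in the gas phase, at ωB97M-V/def2-TZVP//B3LYP-D3(BJ)/def2-SVP. The calculation gives a reaction energy of -51.2 kcal/mol in electronic energy between the minima at the two ends of the path at ωB97M-V/def2-TZVP//B3LYP-D3(BJ)/def2-SVP in the gas phase. For the climb I noted two other functionals for later reference. One gives a barrier in electronic energy above the minimum at the reactant end of the path at B3LYP-D3(BJ)/def2-SVP in the gas phase that comes to 11.2 kcal/mol. The other gives a barrier in electronic energy above the minimum at the reactant end of the path at M06-2X/def2-TZVP//B3LYP-D3(BJ)/def2-SVP in the gas phase that comes to 10.1 kcal/mol. The reference value from the calculation is a barrier in electronic energy above the minimum at the reactant end of the path at ωB97M-V/def2-TZVP//B3LYP-D3(BJ)/def2-SVP in the gas phase that comes to 12.1 kcal/mol. On the barrier: the blind forecast of 14.0 kcal/mol for the barrier in electronic energy above the minimum at the reactant end of the path at ωB97M-V/def2-TZVP//B3LYP-D3(BJ)/def2-SVP in the gas phase came out 1.9 kcal/mol too high, which counts as a hit.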